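`Fc1cccc([N:2]=[N+:7]=[N-:6])c1.C[C:5]1=[CH:1]C1`

The ring in which the bonds change has five atoms: N2, N7 and N6 of the azide, and C5 and C1 of the carbon partner. The whole reaction is drawn as `Fc1cccc([N:2]=[N+:7]=[N-:6])c1.C[C:5]1=[CH:1]C1>>C[C@@:5]12C[C@@H:1]1[N:2](c1cccc(F)c1)[N:7]=[N:6]2`.

One partner is the aryl azide `[N-]=[N+]=Nc1cccc(F)c1`, labelled `Fc1cccc([N:2]=[N+:7]=[N-:6])c1`. Its chain of three nitrogens runs from N2, which carries the aromatic ring, through N7, with a formal positive charge, to the terminal N6, with a formal negative charge. The aromatic ring bears a fluorine atom meta to the carbon that holds N2. The other partner is the methyl-substituted cyclopropene `CC1=CC1`, labelled `C[C:5]1=[CH:1]C1`. This molecule is a ring of three carbons. Its double bond joins C1 and C5. C5 carries a methyl group, C1 carries a hydrogen, and the third ring carbon is a methylene group bonded to both.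

N2-C1 forms, and in the same step N6-C5 forms. C1-C5 drops to a single bond, and N2-N7 drops to a single bond. The link between N7 and N6 is drawn as a double bond on both sides of the arrow, and the formal charges of the azide are gone from the drawn product.

The product is the bicyclic compound `C[C@@]12C[C@@H]1N(c1cccc(F)c1)N=N2`, labelled `C[C@@:5]12C[C@@H:1]1[N:2](c1cccc(F)c1)[N:7]=[N:6]2`. Its five-membered ring contains N2, N7, N6, C5 and C1, and it shares the bond between C1 and C5 with a three-membered carbon ring closed by the methylene group. The fluorinated aromatic ring sits on N2, which also has single bonds to C1 and N7. The methyl group sits on C5, a ring-fusion carbon bonded to N6, C1 and the methylene group. The hydrogen sits on C1, the other ring-fusion carbon.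

A card of this reaction's class is counted over 52 reactions that we have computed ourselves, each with a path that joins its two ends; each is, as drawn, a 1,3-dipolar cycloaddition of an azide to an alkene; all of them pair an azide with a cyclopropene. Energies are electronic energies at ωB97M-V/def2-TZVP//B3LYP-D3(BJ)/def2-SVP in the gas phase; a barrier counts from the separated molecules. The card's median barrier is 14.8 kcal/mol, and eight of ten of its barriers lie between 13.7 kcal/mol and 15.8 kcal/mol. How far such an estimate carries, the members show: left out in turn and given the median of the others, they are missed by 0.9 kcal/mol on the mean; for 90% of them the estimate lies within two kcal/mol. For this reaction the estimate, the median of the other members, is 14.7 kcal/mol. Its calculated barrier is 15.3 kcal/mol. Against the card's middle eight tenths this barrier lies inside the span. The estimate missed by 0.6 kcal/mol, too low; that is about as large as the card's mean error of 0.9 kcal/mol. At the saddle point, for N2-C1 the card's middle eight tenths run from 2.21 Å to 2.31 Å, the card's estimate is 2.25 Å, the calculated length 2.26 Å; for N6-C5 the card's middle eight tenths run from 2.19 Å to 2.26 Å, the card's estimate is 2.23 Å, the calculated length 2.22 Å. By how far its bonds have changed, this is an early transition state.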